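Two alkenes meet the same nitrone, `C=[N+]([O-])CC(=O)OC`, and they differ in one group. The hydroxymethyl member is drawn as `COC(=O)C[N+:9](=[CH2:1])[O-:7].C[C:3](CO)=[CH2:4]>>COC(=O)C[N:9]1[CH2:1][C@@:3](C)(CO)[CH2:4][O:7]1`; the methoxy member has `[CH2:4]=[C:3](C)OC` as its alkene. In both, C1 of the nitrone bonds to C3, O7 bonds to C4, and a ring of five atoms closes. C4 is the terminal methylene end of the alkene. C3 is the substituted end, and it bears a methyl group in both members. The group that varies stands on C3 itself, an atom that forms a new bond. In the hydroxymethyl member a methylene carbon is attached to C3, and the hydroxyl oxygen stands two bonds from it; in the methoxy member the oxygen is bonded to C3 directly.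

The forecaster reasoned that the methoxy oxygen would push electron density onto C4 and leave C3 the electrophilic end. It reasoned that the nitrone would be nucleophilic at O7 and electrophilic at C1. The forecaster judged the pairing of C1 with C3 and of O7 with C4 to be mismatched in polarity, and it expected the methoxy transition state to pay for that. The hydroxymethyl group was thought to be a weak alkyl-type donor with only a mild mismatch. The forecaster thought the hydroxyl hydrogen could also reach toward the nitrone oxygen or the ester carbonyl and stabilise the transition state. The forecaster concluded that the hydroxymethyl member would have the lower barrier, and it guessed a size for the gap.

Energies are given in electronic energy at ωB97M-V/def2-TZVP//B3LYP-D3(BJ)/def2-SVP in the gas phase and a barrier is counted from the separated molecules, unless something else is named. On the order of the two members, the blind forecast that the hydroxymethyl member would have the lower barrier holds: the barrier in electronic energy above the separated molecules at ωB97M-V/def2-TZVP//B3LYP-D3(BJ)/def2-SVP in the gas phase for the methoxy member, 22.0 kcal/mol, is higher than that for the hydroxymethyl member, 14.1 kcal/mol. The blind forecast of 3.0 kcal/mol for the gap by which the hydroxymethyl member would lie below the other, both barriers taken in electronic energy above the separated molecules at ωB97M-V/def2-TZVP//B3LYP-D3(BJ)/def2-SVP in the gas phase, came out 4.9 kcal/mol too small. With hydroxymethyl in place of methoxy on C3, the barrier in electronic energy above the separated molecules at ωB97M-V/def2-TZVP//B3LYP-D3(BJ)/def2-SVP in the gas phase of the hydroxymethyl member lies 7.9 kcal/mol below that of the methoxy member.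

The bond orders are of Wiberg's kind, in the IAO basis and the charges are IAO charges, at B3LYP-D3(BJ)/def2-SVP. The atom to look at is the one that carries the varied group, and at C3 the charge on C3 at the transition state of the methoxy member, 0.17 e, is more positive than that at the transition state of the hydroxymethyl member, -0.04 e. C4 is its partner in the alkene, the atom that bonds to O7, and here the charge on C4 at the transition state of the methoxy member, -0.27 e, is more negative than that at the transition state of the hydroxymethyl member, -0.23 e. Across the nitrone atoms and the new bonds, the two members are about the same in the mean share of their change in bond order that the two forming bonds have made, the charge on C1, the charge on O7 and the synchronicity, all at the transition state. Along the path, the transition state is central in both members. At the end of the step, with the ring closed, the reaction energy in electronic energy between the separate, relaxed molecules of the two sides at ωB97M-V/def2-TZVP//B3LYP-D3(BJ)/def2-SVP in the gas phase for the hydroxymethyl member, -38.6 kcal/mol, is lower than that for the methoxy member, -29.9 kcal/mol. For comparison, the barrier in electronic energy above the separated molecules at B3LYP-D3(BJ)/def2-SVP in the gas phase for the hydroxymethyl member, 6.8 kcal/mol, is lower than that for the methoxy member, 15.1 kcal/mol.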